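`[CH2:5]=[N+:1]=[N-:7].C[C:9](C1CC1)=[CH2:4]`

On the alkene, C9 carries a methyl group and a cyclopropyl group, and its double-bond partner C4 is a methylene end with two hydrogens and nothing else. The other partner, `[CH2:5]=[N+:1]=[N-:7]`, is a chain of three heavy atoms: the methylene carbon C5, the central N1 with a formal positive charge and the terminal N7 with a formal negative charge. The step is drawn as `[CH2:5]=[N+:1]=[N-:7].C[C:9](C1CC1)=[CH2:4]>>C[C@@:9]1(C2CC2)[CH2:5][N:1]=[N:7][CH2:4]1`. Each end of the chain has to reach one carbon of the alkene. In the product C5 is bonded to C9 and N7 is bonded to C4, so the methylene end of the chain is joined to the carbon with the two substituents, and the terminal nitrogen is joined to the methylene end of the alkene. The atoms C9, C5, N1, N7 and C4 then make up a ring of five members in the product, with N1 and N7 joined by a double bond inside it. C5 and C4 are both methylene carbons there, each held between C9 and one nitrogen. C9 has four carbon neighbours as drawn: C5, C4, the methyl carbon and the attached carbon of the cyclopropyl group. That cyclopropyl group keeps its three-membered ring on both sides of the arrow, outside the new ring. No hydrogen moves anywhere in the drawing, and no atom leaves. At the saddle point the reacting atoms form a ring of five atoms. How high is the barrier to that structure?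

Energies are electronic, at B3LYP-D3(BJ)/def2-SVP; the barrier is counted from the complex of the two partners; each number in a solvent rests on single points at the gas-phase geometries and is set against the gas phase; 0.5 kcal/mol or less counts as about the same. For this ring closure the calculation finds a barrier of 19.4 kcal/mol in the gas phase. With the conductor-like model, acetonitrile raises the barrier by 0.3 kcal/mol; toluene raises it by 0.2 kcal/mol: both count as about the same as in the gas phase. With SMD, acetonitrile lowers the barrier by 0.6 kcal/mol; toluene lowers it by 0.4 kcal/mol: the second counts as about the same as in the gas phase. The methyl and cyclopropyl groups on C9 take no part in the bonds that change. The two continuum models part most for acetonitrile: SMD gives a barrier 0.9 kcal/mol lower than the conductor-like model. The charges are IAO charges. The labelled atoms are the methylene carbon C5, the central nitrogen N1 and the terminal nitrogen N7 of the chain and the alkene carbons C9 and C4; C5-C9 forms, N7-C4 forms, C5-N1 drops to a single bond, C9-C4 drops to a single bond, and N1-N7 is drawn double on both sides. Signs aside, the labelled atoms bear 0.31 e less charge at the transition state than at the reactant end of the path. In every 100 steps computed alike whose labelled atoms bear over 0.10 e less charge, signs aside, at the transition state, acetonitrile in the conductor-like model lowers the barrier in 31, raises it in 33 and leaves it about the same in 36: this step belongs to the 36 with about the same barrier; in SMD acetonitrile lowers this step's barrier.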